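Drawn as `c1cncc([C:9](COC/[CH:5]=[CH:6]/[CH:8]=[CH2:1])=[CH2:7])c1>>c1cncc([C@:9]23COC[C@H:5]2[CH:6]=[CH:8][CH2:1][CH2:7]3)c1`, the reactant is a triene in which C9 bears a pyridine ring, bound through a ring carbon meta to the ring nitrogen, and a methylene group that leads into an ether tether. C9 is double-bonded to C7, a terminal methylene carbon. The tether runs from C9 through methylene, oxygen and a second methylene group to C5, which carries one hydrogen. C5 opens a diene: it is double-bonded to C6, C6 is singly bonded to C8, and C8 is double-bonded to the terminal methylene carbon C1. C6 and C8 each carry one hydrogen. In the one step of this reaction, the new bond C1-C7 forms between the two terminal methylene carbons, and the new bond C5-C9 forms between the two carbons that carry the tether. C1-C8, C6-C5 and C7-C9 each drop to a single bond, and C8-C6 rises to a double bond. The product has two new rings: a six-membered ring of carbon atoms and a five-membered ring that holds the ether oxygen. C9 now bears four carbon neighbours, one of them in the pyridine ring, and C5 bears three carbon neighbours and its hydrogen.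

53 reactions that we have computed ourselves make up a card (a summary in numbers, counted over reactions of one class) of this reaction's class: each is, as drawn, an intramolecular Diels-Alder reaction; these reactions all start from a triene whose diene and alkene are joined by an ether tether; for each the path counted is the one that gives a cis ring fusion. At ωB97M-V/def2-TZVP//B3LYP-D3(BJ)/def2-SVP in the gas phase, all energies are electronic; a barrier counts from the minimum at the reactant end of the path. Eight of ten barriers of the card lie between 20.1 kcal/mol and 26.0 kcal/mol; the median is 22.0 kcal/mol. The card checks itself: one member is left out and estimated by the median of the rest, and so each in turn; the mean miss is 2.1 kcal/mol, and for 68% of the members the estimate comes within two kcal/mol. Made without this reaction, the estimate is 21.9 kcal/mol. This reaction's calculated barrier is 23.3 kcal/mol. Held against the range that eight in ten of the card's barriers fill, this barrier lies inside it. The estimate is 1.4 kcal/mol too low; this miss is smaller than the card's mean error, 2.1 kcal/mol. The two forming bonds go by length on the card: the shorter of each reaction with the shorter ones, the longer with the longer; at the saddle point, the card has the shorter forming bond (C1-C7 here) between 2.12 Å and 2.23 Å in eight of ten reactions and estimates 2.19 Å; calculated: 2.12 Å; the card has the longer forming bond (C5-C9 here) between 2.26 Å and 2.42 Å in eight of ten reactions and estimates 2.33 Å; calculated: 2.43 Å.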